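The bonds to make and break in `c1coc([C:2]([CH:4]=[CH2:6])=[O:5])c1.C1C[CH:3]=[CH:7]1>>c1coc([C:2]2=[CH:4][CH2:6][C@H:7]3CC[C@H:3]3[O:5]2)c1` can be read straight off the drawing. C6-C7 and O5-C3 form. C6-C4 drops to a single bond, C2-O5 drops to a single bond, C7-C3 drops to a single bond, and C4-C2 rises to a double bond. No bond breaks outright: every atom keeps its old neighbours, and two pairs of atoms gain a new link.

Start with the ketone, `[CH2:6]=[CH:4][C:2](=[O:5])c1ccco1`. C2 is the carbonyl carbon, and O5 is its oxygen. C2 also carries the furan ring and the vinyl group, whose inner carbon is C4 and whose terminal methylene is C6. Read along the chain, O5, C2, C4 and C6 are four atoms in a row, with a double bond at each end. The ends of that chain are O5 and C6. The partner, `[CH:3]1=[CH:7]CC1`, is a cyclobutene. Its one double bond joins C3 and C7, and the other two ring carbons are plain methylenes.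

Now lay that two-atom unit across the ends of the chain. C6 takes C7 and O5 takes C3. A new ring closes through O5, C2, C4, C6, C7 and C3: six atoms, one of them oxygen. The product, `[CH:4]1=[C:2](c2ccco2)[O:5][C@@H:3]2CC[C@@H:7]2[CH2:6]1`, keeps one double bond in that ring, between C4 and C2, with the furan ring still on C2. C3 and C7 stay bonded to each other. The four-membered ring remains, fused to the new ring along C7-C3. C3 now carries O5, C7 carries C6, and both are drawn as stereocentres.

The transition state of this step is exo, and at it the reacting atoms form a ring of six atoms. How high is the pass up to that saddle point?

Each number in a solvent rests on single points at the gas-phase geometries, in electronic energy at B3LYP-D3(BJ)/def2-SVP, and is set against the gas phase; the barrier is counted from the complex of the two partners; up to 0.5 kcal/mol counts as about the same. For this step the calculation finds a barrier of 20.9 kcal/mol in the gas phase. In the conductor-like model acetonitrile raises the barrier by 0.4 kcal/mol and toluene raises it by 0.2 kcal/mol: both count as about the same as in the gas phase. In SMD acetonitrile leaves the barrier unchanged to the tenth of a kcal/mol and toluene lowers it by 0.1 kcal/mol: both count as about the same as in the gas phase. The conductor-like model and SMD lie within 0.5 kcal/mol of each other in the barrier, for each solvent. The two unlabelled ring carbons of the cyclobutene are joined to C3 and C7 on both sides of the arrow. Charges are IAO charges. The labelled atoms are the carbonyl carbon C2 and its oxygen O5, the vinyl carbons C4 and C6, and the cyclobutene alkene carbons C3 and C7; at them C6-C7 and O5-C3 form, C4-C2 rises to a double bond, C6-C4 drops to a single bond, C2-O5 drops to a single bond, and C7-C3 drops to a single bond. At the transition state the labelled atoms bear 0.16 e less charge, signs aside, than at the reactant end of the path. Of every 100 steps computed alike whose labelled atoms bear over 0.10 e less charge, signs aside, at the transition state, acetonitrile in the conductor-like model lowers the barrier in 31, leaves it about the same in 36 and raises it in 33: this step is one of the 36 with about the same barrier; in SMD acetonitrile leaves this step's barrier about the same.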